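Let us start with the bonds, and you can follow them on the labelled reaction `C/[CH:2]=[O+:7]\[CH2-:1].C[C:5]#[C:4]Br>>C[C@H:2]1[O:7][CH2:1][C:4](Br)=[C:5]1C`. Two bonds have to be made: C2-C5 forms and C1-C4 forms. No bond of the drawn structures is broken outright.

Who brings which atom? The three-atom partner `C/[CH:2]=[O+:7]\[CH2-:1]` carries C1, O7 and C2 in a row. C1 is a methylene end with a formal negative charge, O7 bears the formal positive charge, and C2 is the carbon with the methyl group. The other partner `C[C:5]#[C:4]Br` is an alkyne. Its C4 holds the bromine and its C5 holds a methyl group. Join the ends and you get `C[C@H:2]1[O:7][CH2:1][C:4](Br)=[C:5]1C`, a ring of five atoms with one oxygen in it. In the drawn structures C2-O7 drops to a single bond, and C5-C4, drawn triple in the alkyne, is drawn double in the ring.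

Now write down what is open. Where on the path does the transition state lie? How high is it? Has one of the two new bonds come further than the other at that place? You will get each answer as we walk from the reactant end to the product end.

Two conventions, so that you read the numbers properly. On the bonding side, the bond orders are of Wiberg's kind, in the IAO basis and the charges are IAO charges. On the energy side, unless something else is named, an energy here is an electronic energy at B3LYP-D3(BJ)/def2-SVP in the gas phase, and a barrier is counted from the complex of the two partners.

Look at the two carbon-carbon gaps near the start of the walk, and at the energy that goes with them. There, 2% into the stretch of the path in which the bonds change, the electronic energy at B3LYP-D3(BJ)/def2-SVP in the gas phase stands at 2.1 kcal/mol above the complex of the two partners; C2-C5 is 2.87 Å long (bond order 0.06), C1-C4 is 2.85 Å long (0.06).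

Where is the top? According to the calculation, the transition state lies at 15% of the stretch of the path in which the bonds change. What does that say about its character? Here judged by how far the bond changes have come, the transition state is early. And the two new bonds at that place? You find that C1-C4 and C2-C5 are about equally far along at the transition state. Does the path pause anywhere between the ends? In the computed profile the path has a single stage.

Next, step just past the top and look at the same two gaps and their bond orders again, with an eye on the energy. At this place, 24% into the stretch of the path in which the bonds change, the electronic energy at B3LYP-D3(BJ)/def2-SVP in the gas phase stands at 2.2 kcal/mol above the complex of the two partners; C2-C5 is 2.63 Å long (bond order 0.18), C1-C4 is 2.51 Å long (0.21).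

That leaves the height of the top itself. How much does the pair of partners have to pay? The path's own saddle point gives a barrier of 2.7 kcal/mol in electronic energy above the complex of the two partners at B3LYP-D3(BJ)/def2-SVP in the gas phase. Does a second functional on the same geometries tell you something else? A single-point energy there yields a barrier of 2.8 kcal/mol in electronic energy above the complex of the two partners at ωB97M-V/def2-TZVP//B3LYP-D3(BJ)/def2-SVP in the gas phase.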